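`C=C[N:1]=[N+:7]=[N-:8].FC(F)(F)C[C:3]#[CH:6]>>C=C[n:1]1[n:7][n:8][cH:6][c:3]1CC(F)(F)F`

`COC[N:1]=[N+:7]=[N-:8].FC(F)(F)C[C:3]#[CH:6]>>COC[n:1]1[n:7][n:8][cH:6][c:3]1CC(F)(F)F`

The two reactions shown share their class: either one, taken from left to right as drawn, is a 1,3-dipolar cycloaddition of an azide to an alkyne.

One group on N1 is the single change: a vinyl group in the vinyl member, a methoxymethyl group in the methoxymethyl member. On the left-hand side of each reaction stand two separate molecules: an azide with its three nitrogens in a chain, N1, N7 and N8, and the same alkyne, whose C3 carries a trifluoroethyl group and whose C6 is the end carbon with its hydrogen. On the right-hand side stands one molecule, built around a five-membered ring of N1, N7, N8, C6 and C3. Two bonds form, the same in both members: N1-C3 and N8-C6. The right-hand side has neither the triple bond between C3 and C6 nor the open azide chain; those atoms remain neighbours as ring atoms, and no pair of atoms drawn bonded on the left comes apart. The changed group sits directly on N1, one of the atoms that takes a new bond. On the left-hand side it stands at one end of the chain, with N8 at the other end. On the right-hand side it hangs from the ring at N1, right beside C3 and its trifluoroethyl group.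

A difference of 1.0 kcal/mol or less is too close to call; above that, the lower reaction energy is the more negative or less positive one; a reaction energy is, for both members, the difference between the separate, relaxed molecules of the two sides, left-hand side subtracted from right-hand side; gas phase and electronic energy are common to the four reaction energies; reactants and products keep the structures optimised at B3LYP-D3(BJ)/def2-SVP, at whichever level their energy is computed.

The vinyl member has a reaction energy of -66.2 kcal/mol at B3LYP/def2-SVP, the methoxymethyl member one of -70.6 kcal/mol: a difference of 4.4 kcal/mol, and the methoxymethyl member lies lower.

Taken at B3LYP-D3(BJ)/def2-SVP, the reaction energy is -72.3 kcal/mol in the vinyl member's case and -77.4 kcal/mol in the methoxymethyl member's: a difference of 5.1 kcal/mol, and the methoxymethyl member lies lower.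

The methoxymethyl member's reaction energy less the vinyl member's equals the energy of an exchange on paper, in which the methoxymethyl member's reaction runs forwards and the vinyl member's backwards.

Putting B3LYP-D3(BJ)/def2-SVP in place of B3LYP/def2-SVP shifts the vinyl member's reaction energy by -6.1 kcal/mol and the methoxymethyl member's by -6.8 kcal/mol; with its sign, the difference is -4.4 kcal/mol before and -5.1 kcal/mol after the change, 0.7 kcal/mol apart.

In this class, where 420 pairs of 327 reactions are counted, this change of level shifts a reaction energy by 6.4 kcal/mol and the difference within a pair by 0.5 kcal/mol, median sizes; in eight pairs out of ten the difference changes by at most 1.0 kcal/mol; of 267 pairs with a lower member at B3LYP/def2-SVP, that member is still the lower at B3LYP-D3(BJ)/def2-SVP in 229, the other one in 3, and the call is too close in 35; this pair is part of that count.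

For a pair of the class that was not counted, carry the difference at B3LYP/def2-SVP over unchanged; eight times out of ten the difference at B3LYP-D3(BJ)/def2-SVP lies within 1.0 kcal/mol of that; of the 267 ranked pairs the ranking survives in 229; the 0.5 kcal/mol of a difference compares with 6.4 kcal/mol for a reaction energy on its own: at least double; the counts compare one setting with the other and give no verdict on either level.

Held against that rule, this pair's difference changes by 0.7 kcal/mol, within the rule's 1.0 kcal/mol; the methoxymethyl member stays the lower member, at B3LYP/def2-SVP and at B3LYP-D3(BJ)/def2-SVP.

How often such an estimate holds was counted on some computed cases of the class; for further cases it may hold less often.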